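In `[N-:9]=[N+:3]=[O:1].c1cncc(C[C:4]#[CH:2])c1>>c1cncc(C[c:4]2[n:9][n:3][o:1][cH:2]2)c1` two bonds have to be made, O1-C2 and N9-C4, and none is drawn as breaking. The step drawn here, read from left to right, is a 1,3-dipolar cycloaddition of nitrous oxide to an alkyne. Nitrous oxide, `[N-:9]=[N+:3]=[O:1]`, is a chain of three atoms, N9, N3 and O1, drawn with two double bonds; N9 carries the formal negative charge, N3 carries the formal positive charge, and O1 at the other end carries no formal charge. The alkyne `[CH:2]#[C:4]Cc1cccnc1` is terminal: C2 carries a hydrogen, and C4 carries a methylene group that links the triple bond to a carbon of a pyridine ring, at the position meta to the ring nitrogen. The negatively charged end of the chain, N9, bonds to the substituted alkyne carbon C4, and the oxygen end, O1, bonds to C2, the carbon with the hydrogen. Among the bonds already present, O1-N3 drops to a single bond, and C2-C4, a triple bond in the alkyne, becomes a bond of the new ring. The product `c1cncc(C[c:4]2[cH:2][o:1][n:3][n:9]2)c1` holds that new ring of five atoms, closed by O1-C2 and N9-C4 and free of formal charges, with the hydrogen on C2 and the methylene group on C4. Both barriers start from the separated molecules; B3LYP-D3(BJ)/def2-SVP is the level of geometries, harmonic frequencies and energies alike; the gases are ideal, 1 atm each, 298.15 K; in this class two molecules meet at the saddle point. To reach a free energy of activation the electronic barrier is corrected for zero-point energy, for thermal enthalpy and, through minus the temperature times its change, for entropy. This step shows 23.6 kcal/mol as electronic barrier and 34.4 kcal/mol in free energy, hence a correction of +10.8 kcal/mol. Taken alone the entropy term amounts to +10.7 kcal/mol; joining two freely moving molecules into one unit at the saddle point trades translation and rotation for vibration. With 119 of the class's steps counted the median correction is +11.0 kcal/mol; four in five range from +10.5 kcal/mol to +12.3 kcal/mol; the step told here lies inside that range. With only the electronic barrier of a further step in hand: add 11.0 kcal/mol, keep 1.3 kcal/mol as margin; at least four of five counted steps lay inside. 23.6 kcal/mol plus 11.0 kcal/mol makes 34.6 kcal/mol; computed: 34.4 kcal/mol; the gap, 0.2 kcal/mol, lies inside the margin.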